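Which bonds have to be made and broken, atom by atom, in this reaction: `Cl[C:3]1=[CH:4][CH2:13][CH2:9][CH:6]=[CH:8]1.[CH2:2]=[CH2:11]>>Cl[c:3]1[cH:4][cH:13][cH:9][cH:6][cH:8]1.[CH3:2][CH3:11]`?

As drawn, from left to right, this step is a transfer of two hydrogens from a dihydroarene to an alkene, drawn as one step.

Two bonds break and two bonds form. H13-C13 breaks and C9-H9 breaks, while H13-C2 forms and H9-C11 forms. H13 is bonded to C13 on the left of the arrow and to C2 on the right; H9 is bonded to C9 on the left and to C11 on the right.

Now take the molecules that carry these atoms. The one on the left, `Cl[C:3]1=[CH:4][CH2:13][CH2:9][CH:6]=[CH:8]1`, is a six-membered carbon ring, and its atoms read round as C3, C4, C13, C9, C6, C8. C3-C4 and C6-C8 are its two double bonds, and the single bond C8-C3 joins them. Chlorine sits on C3. C4, C6 and C8 carry one hydrogen each. C13 and C9 are neighbouring saturated ring carbons with two hydrogens each: H13 and an unnamed hydrogen on C13, H9 and an unnamed hydrogen on C9. C4 stands between C3 and C13; C8 and C6 stand between C3 and C9. The partner, `[CH2:2]=[CH2:11]`, is ethene, with the double bond C2-C11, two hydrogens on each carbon and no other group.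

In the ring, C13-C9, C13-C4, C9-C6 and C8-C3, all single bonds as drawn, gain double-bond character, and C3-C4 and C6-C8, the double bonds as drawn, become bonds of the new ring. C2-C11 drops to a single bond.

What is new on the right is a benzene ring, `Cl[c:3]1[cH:4][cH:13][cH:9][cH:6][cH:8]1`, with chlorine on C3 and one hydrogen on each of the other five carbons, and ethane, `[CH3:2][CH3:11]`, whose C2 and C11 now bear three hydrogens each.

Counted from the separated molecules; in this class two molecules meet at the saddle point; all at B3LYP-D3(BJ)/def2-SVP, geometries and harmonic frequencies too, as ideal gases at 298.15 K and 1 atm each.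

From electronic to Gibbs free energy a barrier adds three changes: zero-point energy, thermal enthalpy, and entropy times minus the temperature.

A correction of +8.5 kcal/mol leads from 23.0 kcal/mol in electronic energy to 31.5 kcal/mol in free energy.

By itself the entropy term is +11.8 kcal/mol: two molecules that moved freely are one unit at the saddle point, and that motion is now vibration.

Four in five of 33 counted reactions of the class show a correction from +8.5 kcal/mol to +9.8 kcal/mol, median +8.8 kcal/mol; here it lies at the lower end of that range.

Adding 8.8 kcal/mol to the electronic barrier of each of these reactions gave the one in free energy to within 1.0 kcal/mol in at least four cases in five: the margin to keep.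

Here: 31.8 kcal/mol by the sum, 31.5 kcal/mol by the calculation: 0.3 kcal/mol apart, inside the margin. On the same geometries the more reliable ωB97M-V/def2-TZVP gives this step an electronic barrier of 34.2 kcal/mol.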